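B: In `C[C:1]#[N+:5][C-:6](C1CCCC1)[CH:8]=[CH2:2]>>C[C:1]1=[N:5][C:6](C2CCCC2)=[CH:8][CH2:2]1`, how far apart do the two carbons that end up joined still stand at the transition state?

A: As drawn, from left to right, this step is a 1,5-electrocyclisation of a C-vinyl nitrile ylide.

B: Then let us read the drawing. What has to change?

A: One bond forms, C1-C2. C1 carries a methyl group and a triple bond to N5. C2 is the methylene end of the vinyl group on C6, and C6 also bears a cyclopentyl group. C8-C2 drops to a single bond and C6-C8 rises to a double bond. The triple bond at C1 is drawn as a double bond in the product. The reactant has a formal plus charge on N5 and a formal minus charge on C6, and the product drawn has neither of these. The atoms C1, N5, C6, C8 and C2 make up a new five-membered ring.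

B: Three questions, then. How far has the new bond come at the saddle point? Do the bonds along the chain keep pace with it? Does either closing carbon change its charge on the way there?

A: Start with the geometry. The saddle point carries a single imaginary frequency of 384i cm-1. The optimised structure shows a C1-C2 distance of 2.45 Å at the transition state, set against a C1-C2 distance of 1.51 Å at the product end of the path.

B: And in terms of bond order?

A: Charges are IAO charges and bond orders are Wiberg bond orders in the IAO basis, at B3LYP-D3(BJ)/def2-SVP. The new link shows a C1-C2 bond order of 0.32 at the transition state, and C1-C2 stands at 24% of its change in bond order.

B: What about the bonds that exist from the start?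

A: The same structure has a C6-C8 bond order of 1.32, a C8-C2 bond order of 1.58 and a C6-N5 bond order of 1.36.

B: Where does that leave the transition state along the path?

A: The transition state is early, and the path has a single stage.

B: Now the charges on the two closing carbons. Which of them changes?

A: C1 carries -0.04 e on C1 at the reactant end of the path and then 0.04 e on C1 at the transition state. C2 carries -0.31 e on C2 at the reactant end of the path and then -0.32 e on C2 at the transition state.

B: How high is the climb, and where does the step end?

A: Barriers are counted from the reactant at its lowest located minimum; unless something else is named they are given in enthalpy, in the gas phase, at ωB97X-D/def2-SVP//B3LYP-D3(BJ)/def2-SVP. The calculation gives a barrier in enthalpy above the reactant at its lowest located minimum at ωB97X-D/def2-SVP//B3LYP-D3(BJ)/def2-SVP in the gas phase that comes to 10.3 kcal/mol. The step ends at a reaction energy of -51.0 kcal/mol in enthalpy between the separate, relaxed molecules of the two sides at ωB97X-D/def2-SVP//B3LYP-D3(BJ)/def2-SVP in the gas phase.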